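On the board we have an acrylamide, a vinyl group on a primary amide carbonyl, and beside it a propenol, an enol with a methyl group at the other alkene carbon.

`N[C:7](=[O:9])[CH:4]=[CH2:3].C/[CH:5]=[CH:8]\O>>C[CH:5]1[CH:4]2[C:7](N)([O:9][CH:8]1O)[CH2:3]2`

The product is drawn as a bicycle in which a cyclopropane shares an edge with an oxygen-containing five-membered ring. Three bonds form: C5-C4, C7-C3 and C8-O9. In the calculation at the reactant end of the path the two partners lie side by side in one complex.

Atom by atom, the IAO charge, at B3LYP-D3(BJ)/def2-SVP, in e at the reactant end of the path, then at the transition state, then at the product end: C4 -0.20, -0.12, -0.17; C3 -0.22, -0.53, -0.30; C7 0.44, 0.39, 0.30; O9 -0.49, -0.44, -0.41; C8 0.05, 0.21, 0.27; C5 -0.22, -0.15, -0.11.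

C3 is the terminal methylene carbon of the vinyl group, and in the product it is the methylene corner of the cyclopropane; C3 is more negative at the transition state than at either end of the path: by 0.31 e than at the reactant end, by 0.23 e than at the product end. C8 is the enol carbon that carries the hydroxyl group, and on the way to the transition state C8 has become more positive by 0.16 e: the largest such shift among the labelled atoms.

The Wiberg bond orders (IAO basis, at B3LYP-D3(BJ)/def2-SVP) of the bonds that change, again at the reactant end of the path, the transition state and the product end: C5-C4 0.00, 0.78, 1.00; C7-C3 0.02, 0.26, 0.96; C8-O9 0.00, 0.41, 0.97; C4-C3 1.92, 1.17, 0.96; C7-O9 1.61, 1.41, 0.91; C8-C5 1.82, 1.11, 0.95.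

C5-C4 joins the methyl-bearing carbon of the enol to the vinyl carbon next to the carbonyl group, while C7-C3 links the carbonyl carbon to the methylene end of its own vinyl group. We read that of the bonds that form or break, C5-C4, which forms, has come furthest at the transition state, 78% of its change in bond order, and C7-C3, which forms, least, 26%.

The synchronicity at the transition state is 0.70: it is counted only over the bonds that form or break (C5-C4, C7-C3 and C8-O9), not over those that only change their order, and 1 would mean that all of them have gone through the same share of their change in bond order.

Reactant end of the path, transition state, product end: in that order, the sum of the Wiberg orders of the changing bonds that end at one atom: C3 (C7-C3 and C4-C3): 1.94, 1.43, 1.92, the transition state's the lowest of the three; C8 (C8-O9 and C8-C5): 1.82, 1.52, 1.92, the transition state's the lowest of the three.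

Where a labelled atom with two or more changing bonds is more negative at the transition state than at either end of the path, the sum of these bonds' orders is lowest at the transition state, by 0.10 or more against both ends, in 95 of every 100 such atoms in the steps computed for this set as this one was, neither lowest nor highest by that much in 5, and highest in 0; C3 belongs to the 95 with the lowest sum at the transition state.

With the six reacting atoms in a ring at the transition state, the computation returns a barrier in electronic energy above the separated molecules at ωB97M-V/def2-TZVP//B3LYP-D3(BJ)/def2-SVP in the gas phase that comes to 51.4 kcal/mol.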